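For the reaction `N1(C(=O)/C=C/c2ccc(Sc3c(OCC)c4ncccc4[c:9]([Cl:8])c3)c(Cl)c2)CCN(C(=O)C)CC1.C[S-:2]>>N1(CCN(C(=O)C)CC1)C(/C=C/c1cc(c(Sc2c[c:9]([S:2]C)c3cccnc3c2OCC)cc1)Cl)=O.[Cl-:8]`, how large is the barrier, and how long are C9-S2 and C9-Cl8 at the saddle point?

On seeing these structures, the forecaster thought of a soft sulfur nucleophile and a chloride leaving group on a ring with only moderate activation. In the gas phase it expected a single concerted step or a very shallow addition intermediate. The entering and leaving groups should both be partly bonded at the saddle point. The forecaster reasoned that negative charge at the carbons ortho and para to C9 could spread onto the ring nitrogen through the fused ring. It reasoned that the ethoxy group at the para position would donate electrons against that charge. It thought the arylthio substituent would give slight inductive help, and the acrylamide arm would spread charge only weakly. It judged the thiolate a fairly stabilized anion and no fierce nucleophile. The forecaster assumed that ion-dipole contacts would bind the two partners at the reference point. It argued that both points should make the barrier harder to clear. The forecaster reasoned that a good leaving group and a mildly exothermic step should give a somewhat balanced transition state. It expected C9-Cl8 to be clearly stretched there, and it expected C9-S2 to stand somewhat beyond its final length.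

The step is an attack of an anionic nucleophile on an aromatic carbon that bears a halogen. Here C9-S2 forms and C9-Cl8 breaks. In the reactants S2 bears the formal negative charge and Cl8 sits on C9; in the products S2 sits on C9 and Cl8 is a chloride ion.

The energies and structures were taken from OrbMol v2, which is a neural network potential. Values are gas-phase electronic energy, measured from the partners' complex.

How high does the barrier lie? The computation shows a 6.5 kcal/mol barrier; the blind guess of 22.0 kcal/mol for the barrier was 15.5 kcal/mol too high. A single arrangement and conformer of the partners was followed, and a lower one may exist.

Now the two changing bonds. GFN2-xTB gave the Wiberg bond orders and the charges. The optimised saddle point carries a bond order of 0.34 for C9-S2 at the saddle point and a bond order of 0.92 for C9-Cl8.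

The entering sulfur comes next. The product has C9-S2 of length 1.77 Å at the path's product end. At the saddle point the computed structure shows C9-S2 at 2.43 Å in the transition state; the guess of 2.20 Å for C9-S2 ended up 0.23 Å too short.

Then the leaving chlorine. The reactant has C9-Cl8 measuring 1.74 Å at the reactant end of the path. The saddle point has C9-Cl8 measuring 1.78 Å in the transition structure; the guess of 2.12 Å for C9-Cl8 proved 0.34 Å too long. The potential approximates ωB97M-V in def2-TZVPD. The energy of the saddle point was lowered by three tenths of a kcal/mol, a shift fitted to DFT on steps of this kind.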